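Start at the reactant end of the path, and trust nothing but the drawing: `CC(=O)/[CH:1]=[N+:2](\C)[CH2-:9].CO/[CH:6]=[CH:8]/C>>CO[C@@H:6]1[CH2:9][N:2](C)[C@@H:1](C(C)=O)[C@H:8]1C`. The step drawn here, read from left to right, is a 1,3-dipolar cycloaddition of an azomethine ylide to an alkene.

Check the left side atom by atom. In the first molecule, C1 carries an acetyl group and one hydrogen and stands in a double bond to N2. N2 bears a methyl group and a formal positive charge, and it is joined to C9, a methylene end with a formal negative charge. In the second molecule, C6 carries a methoxy group, C8 carries a methyl group, and a double bond joins the two. No bond links the two molecules as drawn.

Now the right side. One molecule stands there, and it holds a five-membered ring with one nitrogen in it. Read the ring off the labels rather than take it on trust: C6, C9, N2, C1, C8 and back to C6. N2 sits between C1 and C9, and C6 and C8 complete the ring as neighbours. Two bonds form: C1-C8 and C9-C6. C8-C6 drops to a single bond, and so does C1-N2. The acetyl group stays on C1, the methoxy group on C6, the methyl group on C8, and the formal charges on N2 and C9 are gone from the drawing.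

A drawing holds no energy and no distance, so those have to come from the calculation. Unless something else is named, an energy here is an electronic energy at B3LYP-D3(BJ)/def2-SVP in the gas phase and a barrier is counted from the complex of the two partners. The charges are IAO charges and the bond orders are of Wiberg's kind, in the IAO basis.

How many ångström separate C1 from C8, and C9 from C6, at the opening of the stretch in which the bonds change? At 4% of the stretch of the path in which the bonds change, the electronic energy at B3LYP-D3(BJ)/def2-SVP in the gas phase is 4.4 kcal/mol above the complex of the two partners, with C1-C8 at 2.70 Å (bond order 0.07), C9-C6 at 2.65 Å (0.09).

Where does the transition state lie? The transition state comes at 39% of the stretch of the path in which the bonds change. Does that count as early or late? Early or late is judged here by the bond orders: on average the two forming bonds have come 33% of their way at the transition state (early under 40%, late over 60%), which makes it early; the place on the way, in per cent of the stretch, is a second measure. And how high is it? The calculation puts the climb at a 10.8 kcal/mol barrier at B3LYP-D3(BJ)/def2-SVP in the gas phase, in electronic energy, above the complex of the two partners. Beside that stands a 12.8 kcal/mol barrier at ωB97M-V/def2-TZVP//B3LYP-D3(BJ)/def2-SVP in the gas phase, in electronic energy, above the complex of the two partners.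

The path runs in one stage. The transition state has the endo shape, with the methyl group on the alkene as the reference group, and the carbonyl group on C1 is s-cis.

And what of C1 with C8, and C9 with C6, on the far side of the transition state? At 75% of the stretch of the path in which the bonds change, the electronic energy at B3LYP-D3(BJ)/def2-SVP in the gas phase is 6.7 kcal/mol below the complex of the two partners, with C1-C8 at 2.02 Å (bond order 0.68), C9-C6 at 1.81 Å (0.82). The path goes on beyond the point at 75% of that stretch: the energy there is still 28.4 kcal/mol above the minimum at the product end of the path. In the calculation the step has a reaction energy of -35.1 kcal/mol at B3LYP-D3(BJ)/def2-SVP in the gas phase, in electronic energy, between the minima at the two ends of the path. This step's reaction energy is better taken from ωB97M-V/def2-TZVP, which on the same geometries gives -45.1 kcal/mol.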